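`C[C:2]#[N+:7][S-:3].CO/[CH:5]=[CH:8]/C=O`

The bonds to make are C2-C8 and S3-C5, and the multiple bonds that pay for them are C2-N7 and C8-C5, as drawn here: `C[C:2]#[N+:7][S-:3].CO/[CH:5]=[CH:8]/C=O>>CO[C@H:5]1[S:3][N:7]=[C:2](C)[C@@H:8]1C=O`. As drawn, from left to right, this step is a 1,3-dipolar cycloaddition of a nitrile sulfide to an alkene.

The nitrile sulfide is a chain of four heavy atoms. A methyl group stands on C2, C2 is triply bonded to N7, and N7 carries S3 through a single bond. As drawn, N7 bears the formal plus charge and S3 the formal minus charge. The two ends of the reacting unit are C2 and S3, with N7 between them.

The alkene has one hydrogen on each of its two double-bonded carbons. C5 carries a methoxy group through its oxygen, and C8 carries a formyl group. The double bond is drawn with those two groups trans.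

The labels fix the pairing: C2 goes to C8, the carbon with the formyl group, and S3 goes to C5, the carbon with the methoxy group. No bond breaks outright, and every atom of both molecules ends up in the product.

The product has a new five-membered ring made of S3, N7, C2, C8 and C5. In it C2-N7 is a double bond, C8-C5 drops to a single bond, and the formal charges are gone. N7 stays singly bonded to S3, which now also holds C5. C2 keeps its methyl group. C5 and C8 are stereocentres, each with one hydrogen, drawn with a defined configuration.

The geometries come from B3LYP-D3(BJ)/def2-SVP; the barriers, electronic energies in the gas phase, count from the complex of the two partners. Counted from the separated molecules this step's barrier at B3LYP-D3(BJ)/def2-SVP is 1.8 kcal/mol: the two first bind to a complex 10.6 kcal/mol below them, and it is from that complex that the climb to the saddle point starts; so the barriers here count from it. The depth of the complex is no sharp number here: in a double-zeta basis close partners borrow each other's basis functions, and that lowers both the complex and the transition state by a few kcal/mol against the separated molecules. This step's barrier reads 12.4 kcal/mol at B3LYP-D3(BJ)/def2-SVP and 14.8 kcal/mol at ωB97M-V/def2-TZVP, a move by +2.4 kcal/mol. The class's own record, 667 steps computed alike: a median move of +2.8 kcal/mol, eight of ten from +1.7 kcal/mol to +4.0 kcal/mol: this step lies inside that span. A next step of this class computed alike: its barrier at B3LYP-D3(BJ)/def2-SVP plus the class's median, give or take 1.2 kcal/mol, is what to expect at ωB97M-V/def2-TZVP: it held in eight of ten or more of these steps. This step's own sum, 15.2 kcal/mol, misses its barrier at ωB97M-V/def2-TZVP by 0.4 kcal/mol: within the allowance; without the median added the miss is 2.4 kcal/mol; this step is one of the 667 steps counted.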